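`O=[C:7]=[CH2:8].COC[C:1]#[CH:3]`

A methoxymethyl group sits on C1 of the alkyne and a single hydrogen on C3, while the ketene carries its oxygen on C7 and two hydrogens on C8: `O=[C:7]=[CH2:8].COC[C:1]#[CH:3]>>COC[C:1]1=[CH:3][CH2:8][C:7]1=O`.

As drawn, from left to right, this step is a [2+2] cycloaddition of a ketene with an alkyne to a cyclobutenone.

One partner, `[CH:3]#[C:1]COC`, is a terminal alkyne and a methyl ether. The other, `[CH2:8]=[C:7]=O`, is ketene itself, with C7 as the central carbon of its two cumulated double bonds and C8 as its methylene end. The product side holds one molecule, `COC[C:1]1=[CH:3][CH2:8][C:7]1=O`, a cyclobutenone whose ring has four carbon atoms. Two bonds are new on the product side: C7-C1 forms between the central ketene carbon and the substituted alkyne carbon, and C8-C3 forms between the methylene end and the terminal alkyne carbon. None of the bonds of the two reactants is gone outright: C8-C7, double in ketene, drops to a single bond, and C1-C3, triple in the alkyne, is a double bond in the product.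

For both reaction energies the reactant side's energy is taken off the product side's: a difference between the separate, relaxed molecules of the two sides; everything here is at B3LYP-D3(BJ)/def2-SVP in the gas phase, the geometries and harmonic frequencies too; the class is one in which two molecules become one; free energies are for ideal gases at 298.15 K, each species at 1 atm. This step's reaction energy: -42.4 kcal/mol in electronic energy, -26.1 kcal/mol in free energy; the correction is +16.3 kcal/mol. The entropy term alone comes to +12.6 kcal/mol: the product is one molecule where two moved and turned freely, and that motion is now vibration; the rest of the correction, +3.7 kcal/mol, is zero-point energy and thermal enthalpy. Leaving the class aside and counting all 22,021 computed steps in which two molecules become one, none larger than 28 non-hydrogen atoms, the middle one of the corrections is +18.1 kcal/mol; four in five stay between +16.1 kcal/mol and +19.7 kcal/mol; for a step whose class is not counted, that gives: electronic reaction energy plus 18.1 kcal/mol, margin 2.0 kcal/mol. That margin comes from the classes counted, most of them cycloadditions, and does not hold for every class: many steps that join two molecules add only about 15 kcal/mol. Set apart as this class, 76 counted steps show a median correction of +15.9 kcal/mol, with +15.0 kcal/mol to +17.3 kcal/mol for four in five; the step told here stands inside that range. For a further step of the class: add 15.9 kcal/mol to its electronic reaction energy to obtain the one in free energy; margin 1.4 kcal/mol, that range's farthest reach from its median; both margins are on the correction between the two kinds of energy, neither on the level's own error. The coarser rule, worked on this step, gives -24.3 kcal/mol where the calculation has -26.1 kcal/mol: 1.8 kcal/mol apart, inside the coarser rule's margin of 2.0 kcal/mol. With the class known, -42.4 kcal/mol plus 15.9 kcal/mol comes to -26.5 kcal/mol, which leaves 0.4 kcal/mol to the computed -26.1 kcal/mol, inside the class's margin of 1.4 kcal/mol; of the two the class's rule lands nearer.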